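In `COc1ccc([C:5](=[O:10])[CH:2]=[C:8]=[O:3])cc1`, the ketone carbon C5 bears a para-methoxyphenyl group and the oxygen O10. Its other neighbour is C2, a carbon with one hydrogen, and C2 is doubly bonded to the ketene carbon C8, which carries the oxygen O3 by a second double bond. The partner `C[C:6]#[CH:4]` is propyne, a terminal alkyne: its internal carbon C6 bears a methyl group and its end carbon C4 bears one hydrogen. The reaction as drawn is `COc1ccc([C:5](=[O:10])[CH:2]=[C:8]=[O:3])cc1.C[C:6]#[CH:4]>>COc1ccc(-[c:5]2[o:10][c:6](C)[cH:4][c:8](=[O:3])[cH:2]2)cc1`. As drawn, from left to right, this step is a [4+2] cycloaddition of an alpha-oxoketene with an alkyne to a 4H-pyran-4-one.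

The four-atom unit of the oxoketene is the chain O10, C5, C2, C8: O10 is double-bonded to C5, C5 is single-bonded to C2, and C2 is double-bonded to C8. The two-atom unit is C6 and C4 of the alkyne. Two bonds form. O10-C6 joins the ketone oxygen to the methyl-bearing alkyne carbon, and C8-C4 joins the ketene carbon to the alkyne carbon that bears hydrogen. Within the chain, O10-C5 drops to a single bond, C5-C2 rises to a double bond, and C2-C8 drops to a single bond. In the alkyne, C6-C4 drops from a triple to a double bond. The methoxy group, the aryl ring and the methyl group take part in none of these changes, and no atom leaves.

New in `COc1ccc(-[c:5]2[o:10][c:6](C)[cH:4][c:8](=[O:3])[cH:2]2)cc1` is a six-membered ring of five carbons and one oxygen, closed by the two new bonds. O10 is the ring oxygen, lying between C5, with its aryl group, and C6, with its methyl group; C4 and C2 each retain one hydrogen, and C8 carries O3 as the ring carbonyl.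

In this class two molecules meet at the saddle point; level, geometries and harmonic frequencies: B3LYP-D3(BJ)/def2-SVP, gas phase; both barriers count from the separated molecules. Vibrations keep half a quantum each even at absolute zero: the zero-point energy; its change on the way to the saddle point goes into the barrier. In electronic energy 12.7 kcal/mol, with zero-point energy 13.6 kcal/mol: this reaction's correction comes to +0.9 kcal/mol. Four in five of 239 counted reactions of the class show a correction from +0.7 kcal/mol to +1.3 kcal/mol, median +1.0 kcal/mol. A margin of 0.3 kcal/mol around the electronic barrier plus 1.0 kcal/mol took in at least four in five of these reactions: keep it for a further reaction. Here: 13.7 kcal/mol by the sum, 13.6 kcal/mol by the calculation: 0.1 kcal/mol apart, inside the margin. On the same geometries the more reliable ωB97M-V/def2-TZVP gives this step an electronic barrier of 20.4 kcal/mol.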